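The forecaster could see the two drawn molecules, the list of bonds that change, and the kind of energy that was asked for; it could see no length, no bond order and no energy from the calculation. The drawing itself is quickly read: partner A is `[CH2-:8][N+:1]#[C:5]c1ccc(OC)cc1`, which bears N1, C5 and C8, and partner B is `[CH:4]#[C:6]C(F)(F)F`, which bears C4 and C6. In partner A the methylene carbon C8 carries the formal negative charge, N1 the formal positive charge, and C5 bears the methoxyphenyl ring. In partner B the carbon C4 carries a hydrogen and C6 carries the trifluoromethyl group. The bonds C5-C6 and C8-C4 form, and the product `COc1ccc(C2=NCC=C2C(F)(F)F)cc1` contains a new five-membered ring.

The forecaster reasoned that C8 would be the nucleophilic end of the three-atom unit, which is probably mistaken, since in a nitrile ylide of this kind that end is usually the nitrile carbon, C5. It reasoned that C4 would be the place on the alkyne where a nucleophile should land, remote from the trifluoromethyl group. The contact between C8 and C4 was therefore expected to be the tighter of the two at the saddle point. The forecaster thought that the groups on C5 and C6 would push the other contact apart, so that it should remain the longer one. For the barrier, the forecaster argued that a reactive ylide and this alkyne should have a small frontier gap, and it expected some added cost from organising two partners and from bending a linear alkyne. The forecaster judged that a ring closure making two sigma bonds should release much free energy, and that the transition state should therefore be early.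

The geometry of the saddle point comes first. The optimised structure has C5-C6 measuring 2.52 Å at the transition state. For this contact, the forecast of 2.75 Å for C5-C6 came out 0.23 Å too long. The other new bond appears as C8-C4 measuring 2.51 Å. The forecast of 2.20 Å for C8-C4 came out 0.31 Å too short. Set side by side, C5-C6 at the transition state, 2.52 Å, and C8-C4, 2.51 Å, are about the same. The end point of both contacts is found in the ring, with C5-C6 measuring 1.50 Å at the product end of the path and C8-C4 measuring 1.49 Å. The motion across the saddle point belongs to a single imaginary frequency of 252i cm-1.

How far the bonding has come is a question for bond orders, and a convention is needed: by bond order is meant the Wiberg bond order in the IAO basis, by charge the IAO charge, at B3LYP-D3(BJ)/def2-SVP. On that scale C5-C6 stands at 15% of its change in bond order at the transition state, and C8-C4 stands at 17% of its change in bond order. The triple bond of partner B is found as C6-C4 with a bond order of 2.65. As to where the saddle point lies along the path, the blind forecast that the transition state would be early holds: the transition state is early. Electrons have moved between the molecules as well: partner A has given up 0.16 e of charge at the transition state. The frontier orbitals give the direction, because the gap from the HOMO of partner A to the LUMO of partner B at B3LYP-D3(BJ)/def2-SVP, 4.9 eV, is smaller than the gap from the HOMO of partner B to the LUMO of partner A at B3LYP-D3(BJ)/def2-SVP, 7.6 eV.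

Energies come next, and their convention is stated once: unless something else is named, an energy here is a free energy (low modes after Grimme, 1 M) at ωB97M-V/def2-TZVP on geometries from B3LYP-D3(BJ)/def2-SVP in the gas phase, and a barrier is counted from the complex of the two partners. A split of the electronic energy at the saddle point is available: the 6.6 kcal/mol of electronic energy to distort partner A, the 6.5 kcal/mol of electronic energy to distort partner B and the electronic interaction energy of -15.8 kcal/mol between them add up to the barrier of -2.7 kcal/mol in electronic energy above the separated molecules at B3LYP-D3(BJ)/def2-SVP in the gas phase. The thermodynamic side of the step is a reaction energy of -89.9 kcal/mol in free energy (low modes after Grimme, 1 M) between the minima at the two ends of the path at ωB97M-V/def2-TZVP//B3LYP-D3(BJ)/def2-SVP in the gas phase. What remains is the height of the climb out of the complex, which the calculation places at a barrier in free energy (low modes after Grimme, 1 M) above the complex of the two partners at ωB97M-V/def2-TZVP//B3LYP-D3(BJ)/def2-SVP in the gas phase that comes to 5.6 kcal/mol. Against that figure, the blind forecast of 14.0 kcal/mol for the barrier in free energy (low modes after Grimme, 1 M) above the complex of the two partners at ωB97M-V/def2-TZVP//B3LYP-D3(BJ)/def2-SVP in the gas phase came out 8.4 kcal/mol too high.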